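`O=[C:9]1[CH2:3]/[C:5](=C/c2ncco2)[O:4]1`

The bonds to break are C3-C9 and O4-C5, in the reaction `O=[C:9]1[CH2:3]/[C:5](=C/c2ncco2)[O:4]1>>O=[C:9]=[O:4].C(c1ncco1)=[C:5]=[CH2:3]`. The step drawn here, read from left to right, is a loss of carbon dioxide from a 4-alkylidene beta-lactone to an allene. On the left stands one molecule, `O=[C:9]1[CH2:3]/[C:5](=C/c2ncco2)[O:4]1`, a four-membered lactone ring with an exocyclic carbon-carbon double bond. On the right stand two: `O=[C:9]=[O:4]`, carbon dioxide, and `[CH2:3]=[C:5]=Cc1ncco1`, an allene with an oxazole ring at one end and a methylene group at the other. No pair of atoms that is unbonded on the left becomes bonded on the right; the new double bonds lie between atoms that are joined already. C9 is the carbonyl carbon of the lactone, and it ends up as the central carbon of carbon dioxide. O4 is the ring oxygen. With O4-C5 broken, O4 is bound to C9 alone, and C9-O4 rises to a double bond. C3 is the ring methylene carbon and carries two hydrogens. With C3-C9 broken, C3 keeps its link to C5, and C3-C5 rises to a double bond in the same step. C5 carries the exocyclic double bond to a carbon bearing one hydrogen and the oxazole, attached through its carbon between nitrogen and oxygen. In the allene, C5 is the central carbon, with a double bond on each side. The geometries, the harmonic frequencies and the energies all come from one level, B3LYP-D3(BJ)/def2-SVP in the gas phase; both reaction energies are taken between the separate, relaxed molecules of the two sides, the reactant side's energy being taken off the product side's; throughout this class one molecule becomes two. For this step the calculation gives a reaction energy of 0.7 kcal/mol in electronic energy and of -2.6 kcal/mol with zero-point energy: its correction is -3.3 kcal/mol. Every vibration keeps some energy even at absolute zero, its zero-point energy; one molecule ends as two, so some vibrations have turned into free motion, and the product side holds less zero-point energy. Over all 8,144 computed steps in which one molecule becomes two, whatever their class, none larger than 24 non-hydrogen atoms, the median correction is -3.8 kcal/mol, four in five from -5.0 kcal/mol to -2.4 kcal/mol; a step of an unknown class can go by this: take 3.8 kcal/mol off its electronic reaction energy, give or take 1.4 kcal/mol. In this one class 60 steps are counted: median correction -3.1 kcal/mol, four fifths of them between -3.3 kcal/mol and -2.9 kcal/mol; the step told here stands at the lower end of that range. For a further step of the class: take 3.1 kcal/mol off its electronic reaction energy to obtain the one with zero-point energy; margin 0.2 kcal/mol (how far that range reaches from its median); the margins told here describe the correction's spread, not the reaction energy's accuracy. On this step, by the count of molecules alone, 0.7 kcal/mol less 3.8 kcal/mol gives -3.1 kcal/mol, 0.5 kcal/mol from the computed -2.6 kcal/mol: inside the count's margin of 1.4 kcal/mol. The class's rule, worked likewise: 0.7 kcal/mol less 3.1 kcal/mol gives -2.4 kcal/mol, 0.2 kcal/mol from the computed -2.6 kcal/mol, inside the class's margin of 0.2 kcal/mol; of the two the class's rule lands nearer.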